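`CC(C)[C:2]1=[C:8](Cl)[C:3](=[O:4])[C:1](=[O:7])[O:9]1>>CC(C)[C:2]([C:8](Cl)=[C:3]=[O:4])=[O:9].[C-:1]#[O+:7]`

`CC(C)C[C:2]1=[C:8](Cl)[C:3](=[O:4])[C:1](=[O:7])[O:9]1>>CC(C)C[C:2]([C:8](Cl)=[C:3]=[O:4])=[O:9].[C-:1]#[O+:7]`

The pair shown is made of two reactions of a single class: each time, from left to right as drawn, a loss of carbon monoxide from a furan-2,3-dione to an alpha-oxoketene.

The single change between the two structures is the group on C2: an isopropyl group in the isopropyl member, an isobutyl group in the isobutyl member. In each member the left-hand side is one molecule, a five-membered ring of C2, C8, C3, C1 and O9, with O4 double-bonded to C3 and O7 double-bonded to C1. The right-hand side is two molecules: an open chain that holds C2, C8, C3, O4 and O9, and carbon monoxide, made of C1 and O7. The bonds O9-C1 and C1-C3 break, so the ring is open and C1 remains bonded to O7 alone. No two atoms that are unbonded on the left are bonded on the right. The right-hand side has three multiple bonds that the left-hand side lacks: O9-C2 rises to a double bond, C3-C8 rises to a double bond, and C1-O7 is drawn as a triple bond. C8-C2 drops to a single bond. On both sides the changed group stands directly on C2, an atom whose bonds change: a ring carbon on the left, a ketone carbon on the right. In the isopropyl member the branching carbon is itself bonded to C2; in the isobutyl member a methylene stands between C2 and the branching carbon.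

For both members the reaction energy is taken between the separate, relaxed molecules of the two sides, right-hand side less left-hand side; reaction energies are ranked with their signs, the more negative being the lower, and not ranked at 1.0 kcal/mol or less apart; the same structures, those optimised in the gas phase, are used in both media; only the medium changes; the reaction energies stay electronic and at B3LYP-D3(BJ)/def2-SVP.

The isopropyl member's reaction energy in the gas phase amounts to 25.3 kcal/mol, the isobutyl member's to 26.2 kcal/mol, 0.9 kcal/mol from each other: no lower member is named.

Taken in a conductor-like polarizable continuum model of acetonitrile, the reaction energy is 27.6 kcal/mol in the isopropyl member's case and 28.7 kcal/mol in the isobutyl member's, so that the isopropyl member lies 1.1 kcal/mol lower.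

Subtracting the isopropyl member's reaction energy from the isobutyl member's gives the energy of a formal exchange: the isobutyl member's reaction forwards, the isopropyl member's backwards.

Putting the conductor-like model of acetonitrile in place of the gas phase shifts the isopropyl member's reaction energy by +2.3 kcal/mol and the isobutyl member's by +2.5 kcal/mol; the difference was +0.9 kcal/mol and becomes +1.1 kcal/mol: a change of 0.2 kcal/mol.

The count for this class covers 341 pairs built from 235 reactions: one reaction energy shifts by 1.7 kcal/mol and a pair's difference by 0.4 kcal/mol (median sizes); in eight pairs out of ten the difference changes by 1.0 kcal/mol at most; 196 pairs can be ranked in the gas phase, and in the conductor-like model of acetonitrile the ranking is unchanged in 185, reversed in 1 and lost, as too close, in 10; the pairs counted for the class include this pair.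

If a pair is a new one of this class, estimate the difference in the conductor-like model of acetonitrile by the one in the gas phase; eight times out of ten the two lie within 1.0 kcal/mol; of the 196 ranked pairs the ranking survives in 185; a difference changes by 0.4 kcal/mol in the median, a reaction energy on its own shifts by 1.7 kcal/mol: at least twice as much; the accuracy of the continuum model is not what these counts test.

For this pair the rule is off by 0.2 kcal/mol, a miss within the 1.0 kcal/mol that covers eight pairs in ten; no ranking can be given in the gas phase; in the conductor-like model of acetonitrile the isopropyl member is the lower.

How often such an estimate holds was counted on some computed cases of the class; for further cases it may hold less often.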